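Start with what is drawn. The reactant `C[CH2:5][CH2:9][C@H:1]1[CH2:7][C@H]1O` is a cyclopropane ring that carries a hydroxyl group on one ring carbon and a propyl chain on the neighbouring ring carbon, C1. With labels it reads `C[CH2:5][CH2:9][C@@H:1]1[C@H](O)[CH2:7]1`. C9 is the chain methylene attached to C1, C5 is the next chain carbon and bears a methyl group and H5, and C7 is the unsubstituted ring carbon that bears H7. The carbon with the hydroxyl group lies between C1 and C7 in the ring and takes no part in the bond changes.

Three products come out: propene `[CH2:9]=[CH:5]C`, the unsaturated three-membered ring `OC1[CH:7]=[CH:1]1`, and dihydrogen `[H][H]`. To get there, C5-H5 breaks, C7-H7 breaks and C9-C1 breaks, while H5-H7 forms. C5-C9 rises to a double bond in the propene, and C1-C7 rises to a double bond inside the small ring. The reacting atoms H5, C5, C9, C1, C7 and H7 make up a ring of six atoms at the transition state.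

What would one expect from the structures alone? The forecaster reasoned that three bonds are given up for one new bond between the hydrogens and two new double bonds, one of them inside a three-membered ring, so the products should lie high above the reactant. It thought that the hydroxyl group would give no help, and it expected only slight help from the methyl group on C5. A very high barrier was therefore expected. The forecaster judged the chain bond to hydrogen to be the weaker of the two, since a cyclopropane carbon should hold its hydrogen more tightly. C5-H5 was therefore expected to change before C7-H7. With products so high in energy, the transition state should look like them. The forecaster pictured one continuous motion over a single saddle, and it expected no pause on the way.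

Now along the path, with two conventions set down: unless something else is named, an energy here is an electronic energy at B3LYP-D3(BJ)/def2-SVP in the gas phase, and a barrier is counted from the minimum at the reactant end of the path; and charges are IAO charges and bond orders are Wiberg bond orders in the IAO basis.

The thing to watch at a point near the reactant end is the distance between the two hydrogens and the state of the three bonds that have to go: 23% into the stretch of the path in which the bonds change, the electronic energy at B3LYP-D3(BJ)/def2-SVP in the gas phase stands at 67.3 kcal/mol above the minimum at the reactant end of the path; H5-H7 is 1.43 Å long (bond order 0.06), C5-H5 is 1.19 Å long (0.84), C9-C1 is 2.20 Å long (0.80), C7-H7 is 1.16 Å long (0.86).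

Where is the top of the path? The transition state lies at 60% of the stretch of the path in which the bonds change. The calculation gives a barrier of 105.4 kcal/mol in electronic energy above the minimum at the reactant end of the path at B3LYP-D3(BJ)/def2-SVP in the gas phase. A single-point energy on the same geometry gives a barrier of 111.6 kcal/mol in electronic energy above the minimum at the reactant end of the path at ωB97M-V/def2-TZVP//B3LYP-D3(BJ)/def2-SVP in the gas phase. On the height, the blind forecast of 90.0 kcal/mol for the barrier in electronic energy above the minimum at the reactant end of the path at B3LYP-D3(BJ)/def2-SVP in the gas phase came out 15.4 kcal/mol too low.

On where the saddle stands, the blind forecast that the transition state would be late holds: judged by how far the bond changes have come, the transition state is late.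

Beyond the saddle the question is what remains of the bonds from carbon to hydrogen and of the link between chain and ring: 75% into the stretch of the path in which the bonds change, the electronic energy at B3LYP-D3(BJ)/def2-SVP in the gas phase stands at 103.1 kcal/mol above the minimum at the reactant end of the path; H5-H7 is 0.80 Å long (bond order 0.82), C5-H5 is 1.84 Å long (0.11), C9-C1 is 2.39 Å long (0.16), C7-H7 is 1.81 Å long (0.12).

That leaves the two bonds to hydrogen, one on the chain and one on the ring. On their sequence, the blind forecast that C5-H5 would change before C7-H7 along the path does not hold: along the path C5-H5 and C7-H7 change together.

As for the course of the path as a whole, the forecast that the path would run in one stage holds: along the path the bonds change in one stage.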